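`[F:6][C:1][F:5].O=C(C(F)(F)F)[C:9]#[C:3]c1ccccc1`

Two bonds have to be made, C1-C9 and C1-C3, and the drawing shows none that has to be broken outright: `[F:6][C:1][F:5].O=C(C(F)(F)F)[C:9]#[C:3]c1ccccc1>>O=C(C(F)(F)F)[C:9]1=[C:3](c2ccccc2)[C@:1]1([F:6])[F:5]`. Take nothing on trust and read the atoms one by one. C1 is the carbene carbon, and it carries F5 and F6 on both sides of the arrow. C3 and C9 are the two carbons of the triple bond in `O=C([C:9]#[C:3]c1ccccc1)C(F)(F)F`. C3 bears the phenyl ring. C9 bears the carbonyl group, and the carbonyl carbon in turn bears the trifluoromethyl group. On the right of the arrow C3 and C9 are joined by a double bond, and each of them is bonded to C1. The product `O=C([C:9]1=[C:3](c2ccccc2)[C:1]1([F:6])[F:5])C(F)(F)F` holds a three-membered ring. The drawing stops there: it says nothing on how C1 comes to hold its two new partners.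

The step drawn here, read from left to right, is an addition of a singlet carbene to an alkyne (a cyclopropene forms).

A sceptic wants the terms of every figure settled. Unless something else is named, an energy here is an electronic energy at B3LYP-D3(BJ)/def2-SVP in the gas phase, and a barrier is counted from the complex of the two partners. The bond orders are of Wiberg's kind, in the IAO basis.

Look at C1-C9 and C1-C3. What lengths and bond orders do they have at a point on the climb? At 26% of the stretch of the path in which the bonds change the electronic energy at B3LYP-D3(BJ)/def2-SVP in the gas phase is 9.5 kcal/mol above the complex of the two partners, with C1-C9 at 2.63 Å (bond order 0.17), C1-C3 at 2.20 Å (0.23).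

Where does the transition state lie? The transition state lies at 33% of the stretch of the path in which the bonds change.

How high is that saddle point? For it the calculation finds a 10.0 kcal/mol barrier in electronic energy above the complex of the two partners at B3LYP-D3(BJ)/def2-SVP in the gas phase. Beside it stands a 14.4 kcal/mol barrier in electronic energy above the complex of the two partners at ωB97M-V/def2-TZVP//B3LYP-D3(BJ)/def2-SVP in the gas phase.

How much of the bond change has happened at that saddle point? Judged by how far the bond changes have come at the transition state, 29% on average (under 40% early, over 60% late), the transition state is early; the per cent of the stretch says where it lies on the way, which is another measure.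

Do C1-C9 and C1-C3 form together, or does one trail the other? Along the path C1-C9 lags behind C1-C3.

At which place in the stretch does each new bond reach the middle of its change? C1-C3 reaches half of its change at 41% of the stretch of the path in which the bonds change, and C1-C9 reaches half of its change at 63% of that stretch.

Along the path the bonds change in one stage.

What has become of C1-C9 and C1-C3 past the transition state? At 74% of the stretch of the path in which the bonds change the electronic energy at B3LYP-D3(BJ)/def2-SVP in the gas phase is 9.6 kcal/mol below the complex of the two partners, with C1-C9 at 2.06 Å (bond order 0.53), C1-C3 at 1.45 Å (1.05).

At 74% of that stretch the path is not yet at its end: the energy there lies 41.6 kcal/mol above the minimum at the product end of the path.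

The step as a whole carries a reaction energy of -51.2 kcal/mol in electronic energy between the minima at the two ends of the path at B3LYP-D3(BJ)/def2-SVP in the gas phase.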